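Notes on one step. What the forecaster could see: the structures, the list of bonds that change, and what was being asked. What it could not see: any number from the calculation.

The step as drawn: `[NH+:2]1(CCCC1)[C@](C(C)(C)Cc1ccc(c(c1)C(=O)NCc1ccc(C(F)(F)F)cc1)OC)([O-:6])OCC(F)(F)F.[nH:4]1[c:9](=[O:7])cccc1>>C(NCc1ccc(cc1)C(F)(F)F)(c1c(ccc(CC([C@]([OH:6])([N:2]2CCCC2)OCC(F)(F)F)(C)C)c1)OC)=O.[n:4]1[c:9](cccc1)[OH:7]`

The drawing shows a proton relay by way of 2-pyridone that turns a zwitterionic tetrahedral adduct into the neutral one.

Reading the left side: one carbon carries O6 with a negative formal charge, the trifluoroethoxy group, a carbon chain to the substituted benzene ring, and N2 of a five-membered ring. N2 bears H2 and a positive formal charge. In the pyridone, ring nitrogen N4 bears H4, and O7 sits on C9. Reading the right side: the former H4 sits on O6, the former H2 sits on O7, and neither molecule has a formal charge. So O6-H4 and H2-O7 form, while N2-H2 and N4-H4 break.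

The forecaster pictured the pyridone as a shuttle with two jobs. It reasoned that in the gas phase the charge-separated adduct would be very high in energy. It expected the alkoxide at O6 to remain a strong base right next to the acidic pyridone hydrogen, though the trifluoroethoxy group should weaken it somewhat. The ammonium at N2 should be a good acid. The two oxygens on its carbon should lower its basicity further. The forecaster reasoned that neutralising the charges should release a great deal of energy, so the transition state should come early. It reasoned that the partners would need little reorganisation, and it judged the barrier from these points.

For the lengths, it expected a concerted but asynchronous transfer, with H4 running ahead towards O6 because the alkoxide should pull hardest. That should make O7 increasingly basic and draw H2 off N2. The remaining motion of H2 should then govern the saddle point. The forecaster concluded that N2-H2 would be stretched there, while the forming H2-O7 contact would stay the longer of the two.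

Now the calculation.

The origin of structures and energies is OrbMol v2 (a neural network potential).

Gas-phase electronic energy is meant, counted from the minimum at the start of the path; in that minimum the molecules lie together as a single complex.

The climb comes out as a 4.5 kcal/mol barrier. The start is one located arrangement of the partners, in one conformer, which need not be the lowest.

The blind guess of 2.0 kcal/mol for the barrier was 2.5 kcal/mol too low.

Geometry next, H4 to begin with. The computed structures have N4-H4 of length 1.05 Å at the path's start and N4-H4 measuring 1.36 Å at the transition state. On the O6 side of H4 they have O6-H4 measuring 1.14 Å at the transition state and O6-H4 measuring 0.99 Å at the end of the path.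

The bond orders are Wiberg's, computed with GFN2-xTB. For H4 the computed saddle point has an O6-H4 bond order of 0.51 at the saddle point and an N4-H4 bond order of 0.35. The pyridone ring shows an O7-C9 bond order of 1.38. Around H2 there are an N2-H2 bond order of 0.69 and an H2-O7 bond order of 0.20.

Then the two lengths around H2. The nitrogen side has an N2-H2 separation of 1.04 Å at the reactant end of the path and N2-H2 measuring 1.10 Å in the transition structure.

The forecast of 1.18 Å for N2-H2 ended up 0.08 Å too long.

The oxygen side has H2-O7 of length 1.48 Å at the saddle and H2-O7 measuring 1.00 Å at the product end of the path.

On this contact, the blind forecast of 1.38 Å for H2-O7 in the transition structure turned out 0.10 Å too short. The potential imitates ωB97M-V with def2-TZVPD. The energy of the saddle point was lowered by three tenths of a kcal/mol, to agree with DFT on steps of this kind. Zero-point energy is left out of the electronic energies, and a hydrogen moves in this step.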